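`CS(=O)(=O)[C:7]([CH:3]=[CH2:2])=[CH2:8].O=C[CH:6]=[CH2:4]`

Six carbons make up the ring in which everything happens: C2, C3, C7 and C8 from the diene `C=CC(=C)S(C)(=O)=O`, C4 and C6 from the alkene of `C=CC=O`. With labels the whole step is `CS(=O)(=O)[C:7]([CH:3]=[CH2:2])=[CH2:8].O=C[CH:6]=[CH2:4]>>CS(=O)(=O)[C:7]1=[CH:3][CH2:2][CH2:4][C@@H:6](C=O)[CH2:8]1`. Reading round the ring, the bond C2-C4 forms and the bond C8-C6 forms. The bonds C2-C3, C7-C8 and C4-C6 each drop to a single bond, and C3-C7 rises to a double bond. The methylsulfonyl group stays on C7 throughout, and the aldehyde group stays on C6, which becomes a stereocentre in the product `CS(=O)(=O)C1=CCC[C@@H](C=O)C1`. At the saddle point the reacting atoms form a ring of six, the diene is s-cis, and the approach is endo.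

As someone who wants to use such a number, I have plain questions. How high is the climb to that saddle point? How far does the answer depend on the level that is named beside it? One thing on how the work was done: the saddle point and the minima on both sides were optimised once, and every other level is a single point on those structures. As for conventions, the level is B3LYP-D3(BJ)/def2-SVP in the gas phase and the energies are given in electronic energy, unless something else is named; a barrier is counted from the separated molecules.

At the geometry's own level the calculation finds a barrier of 6.3 kcal/mol in electronic energy above the separated molecules at B3LYP-D3(BJ)/def2-SVP in the gas phase. The product side comes with a reaction energy in electronic energy between the separate, relaxed molecules of the two sides at B3LYP-D3(BJ)/def2-SVP in the gas phase that comes to -49.7 kcal/mol.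

Now the other levels, one name after another. What does the level with the same name minus its correction term say? Here the result is a barrier of 15.8 kcal/mol in electronic energy above the separated molecules at B3LYP/def2-SVP//B3LYP-D3(BJ)/def2-SVP in the gas phase. Against the starting point, going from B3LYP-D3(BJ)/def2-SVP to B3LYP/def2-SVP//B3LYP-D3(BJ)/def2-SVP, in electronic energy in the gas phase, raises the barrier, counted from the separated molecules, by 9.5 kcal/mol. For the overall step this level has a reaction energy in electronic energy between the separate, relaxed molecules of the two sides at B3LYP/def2-SVP//B3LYP-D3(BJ)/def2-SVP in the gas phase that comes to -42.0 kcal/mol.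

Next come two levels that share a name in their first part. One of them yields a barrier of 9.5 kcal/mol in electronic energy above the separated molecules at M06-2X/6-31G(d)//B3LYP-D3(BJ)/def2-SVP in the gas phase. As a shift, going from B3LYP-D3(BJ)/def2-SVP to M06-2X/6-31G(d)//B3LYP-D3(BJ)/def2-SVP, in electronic energy in the gas phase, raises the barrier, counted from the separated molecules, by 3.2 kcal/mol. Its companion yields a barrier of 13.0 kcal/mol in electronic energy above the separated molecules at M06-2X/def2-TZVP//B3LYP-D3(BJ)/def2-SVP in the gas phase. Set against the geometry's own level, going from B3LYP-D3(BJ)/def2-SVP to M06-2X/def2-TZVP//B3LYP-D3(BJ)/def2-SVP, in electronic energy in the gas phase, raises the barrier, counted from the separated molecules, by 6.7 kcal/mol.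

Two levels remain. What do they do to the number I started with? For one of them, going from B3LYP-D3(BJ)/def2-SVP to ωB97X-D/6-311+G(d,p)//B3LYP-D3(BJ)/def2-SVP, in electronic energy in the gas phase, raises the barrier, counted from the separated molecules, by 6.4 kcal/mol. For the other, going from B3LYP-D3(BJ)/def2-SVP to ωB97M-V/def2-TZVP//B3LYP-D3(BJ)/def2-SVP, in electronic energy in the gas phase, raises the barrier, counted from the separated molecules, by 7.5 kcal/mol.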